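The bonds to be made and broken are named by the atom labels of the drawing: `[CH:1]#[N+:7][NH-:4].C[C:9]([N+](=O)[O-])=[CH2:5]>>C[C@:9]1([N+](=O)[O-])[CH:1]=[N:7][NH:4][CH2:5]1`.

As drawn, from left to right, this step is a 1,3-dipolar cycloaddition of a nitrile imine to an alkene.

Two bonds form, C1-C9 and N4-C5, and no two atoms bonded on the left stand unbonded on the right. The left side holds two molecules. One is the nitrile imine, a chain of three heavy atoms with a triple bond C1-N7, a formal positive charge on N7 and a formal negative charge on N4; C1 and N4 each carry one hydrogen. The other is the alkene, whose double bond C9-C5 has a methyl group and a nitro group on C9 and two hydrogens on C5. The right side holds one molecule, a five-membered ring of C1, N7, N4, C5 and C9. C9-C5 drops to a single bond. C1-N7 is a double bond in the ring. N7 and N4 carry no formal charge there. C9 is a stereocentre, drawn as one configuration.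

A single level serves throughout, B3LYP-D3(BJ)/def2-SVP in the gas phase, for geometries and harmonic frequencies too; the two reaction energies told here are taken between the separate, relaxed molecules of the two sides, as the product side's energy less the reactant side's; the class is one in which two molecules become one. This step's reaction energy: -61.6 kcal/mol in electronic energy, -55.6 kcal/mol with zero-point energy; the correction is +6.0 kcal/mol. Every vibration keeps some energy even at absolute zero, its zero-point energy; where two molecules join, part of their translation and rotation turns into new vibrations, which add to the product side's zero-point energy. Taking every class together, over 22,029 computed steps in which two molecules become one, none larger than 28 non-hydrogen atoms, the middle one of the corrections is +4.5 kcal/mol; four in five stay between +3.4 kcal/mol and +5.6 kcal/mol; without a class to go by, the estimate is the electronic reaction energy plus 4.5 kcal/mol, give or take 1.1 kcal/mol. That margin comes from the classes counted, most of them cycloadditions, and holds less often outside them. In this one class 324 steps are counted: median correction +5.7 kcal/mol, four fifths of them between +4.5 kcal/mol and +6.3 kcal/mol; this step lies inside that range. On a further step of the class the estimate of the reaction energy with zero-point energy is its electronic reaction energy plus 5.7 kcal/mol, give or take 1.2 kcal/mol (how far that range reaches from its median); neither margin says how accurate a reaction energy is at this level: each measures the spread of the correction. Here the rule by the count of molecules yields -57.1 kcal/mol and the calculation -55.6 kcal/mol: a gap of 1.5 kcal/mol, outside that rule's margin of 1.1 kcal/mol. The class's rule, worked likewise: -61.6 kcal/mol plus 5.7 kcal/mol gives -55.9 kcal/mol, 0.3 kcal/mol from the computed -55.6 kcal/mol, inside the class's margin of 1.2 kcal/mol; on this step the class's rule is the closer of the two.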